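Start with what is drawn: `CC(=O)c1ccc([C:7](=[O:1])[CH:9]=[C:2]=[O:8])cc1.FC(F)(F)[CH:4]=[O:10]>>CC(=O)c1ccc([C:7]2=[CH:9][C:2](=[O:8])[O:10][C@@H:4](C(F)(F)F)[O:1]2)cc1`. C2 is the central carbon of the ketene, bonded to O8 and C9. C7 carries O1 and a benzene ring with an acetyl group in the para position. C4 carries O10, one hydrogen and the trifluoromethyl group. The step drawn here, read from left to right, is a [4+2] cycloaddition of an alpha-oxoketene with a carbonyl compound to a 1,3-dioxin-4-one. Two bonds form, O1-C4 and C2-O10. O1-C7 drops to a single bond, C9-C2 drops to a single bond, C4-O10 drops to a single bond, and C7-C9 rises to a double bond.

What could one say from this alone? From these structures the forecaster reasoned that C2 would be strongly electrophilic. It reasoned that O10 could approach C2 in the plane of the acyl chain while O1 reached C4. That arrangement should avoid any twisting cost. The forecaster thought the trifluoromethyl group would weaken O10 as a nucleophile but make C4 a good acceptor for O1, and it judged that the two effects would roughly cancel. The forecaster pictured an energy-rich ketene and an aldehyde ready to trade its carbonyl for two single carbon-oxygen bonds. It expected the step to run downhill and expected ring formation and lost conjugation of the aryl ketone to offset some of the gain.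

Before any height can be quoted, what is being counted has to be fixed: unless something else is named, an energy here is an electronic energy at ωB97M-V/def2-TZVP on geometries from B3LYP-D3(BJ)/def2-SVP in the gas phase, and a barrier is counted from the separated molecules. How high is the saddle point, then? The calculation arrives at a barrier in electronic energy above the separated molecules at ωB97M-V/def2-TZVP//B3LYP-D3(BJ)/def2-SVP in the gas phase that comes to 2.3 kcal/mol. The blind forecast of 14.0 kcal/mol for the barrier in electronic energy above the separated molecules at ωB97M-V/def2-TZVP//B3LYP-D3(BJ)/def2-SVP in the gas phase came out 11.7 kcal/mol too high.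

Is that the only number a careful reader needs? Vibrations enter next, with a barrier in electronic energy with zero-point energy above the separated molecules at ωB97M-V/def2-TZVP//B3LYP-D3(BJ)/def2-SVP in the gas phase that comes to 3.9 kcal/mol. Then comes a barrier in enthalpy above the separated molecules at ωB97M-V/def2-TZVP//B3LYP-D3(BJ)/def2-SVP in the gas phase that comes to 3.3 kcal/mol. What enters the rate of a step is the cost of reaching the saddle point from the starting state, with thermal motion and its disorder counted in. The harmonic treatment yields a barrier in free energy (harmonic, 1 atm) above the separated molecules at ωB97M-V/def2-TZVP//B3LYP-D3(BJ)/def2-SVP in the gas phase that comes to 17.3 kcal/mol. Treating the low modes separately yields a barrier in free energy (low modes after Grimme, 1 atm) above the separated molecules at ωB97M-V/def2-TZVP//B3LYP-D3(BJ)/def2-SVP in the gas phase that comes to 18.2 kcal/mol. What about the standard state? The harmonic answer is a barrier in free energy (harmonic, 1 M) above the separated molecules at ωB97M-V/def2-TZVP//B3LYP-D3(BJ)/def2-SVP in the gas phase that comes to 15.4 kcal/mol. The low-mode answer is a barrier in free energy (low modes after Grimme, 1 M) above the separated molecules at ωB97M-V/def2-TZVP//B3LYP-D3(BJ)/def2-SVP in the gas phase that comes to 16.3 kcal/mol.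

From where should the count begin? One alternative brings a barrier in electronic energy above the complex of the two partners at ωB97M-V/def2-TZVP//B3LYP-D3(BJ)/def2-SVP in the gas phase that comes to 9.5 kcal/mol. The same zero in the low-mode treatment has a barrier in free energy (low modes after Grimme, 1 atm) above the complex of the two partners at ωB97M-V/def2-TZVP//B3LYP-D3(BJ)/def2-SVP in the gas phase that comes to 11.4 kcal/mol. Counted from the complex of the two partners the barrier in electronic energy at B3LYP-D3(BJ)/def2-SVP in the gas phase is 10.0 kcal/mol higher than counted from the separated molecules. The depth of the complex is no sharp number here: in a double-zeta basis close partners borrow each other's basis functions, and that lowers both the complex and the transition state by a few kcal/mol against the separated molecules.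

Where does the step lead? The two sides differ by a reaction energy in electronic energy between the separate, relaxed molecules of the two sides at ωB97M-V/def2-TZVP//B3LYP-D3(BJ)/def2-SVP in the gas phase that comes to -34.0 kcal/mol. The blind forecast of -30.0 kcal/mol for the reaction energy in electronic energy between the separate, relaxed molecules of the two sides at ωB97M-V/def2-TZVP//B3LYP-D3(BJ)/def2-SVP in the gas phase came out 4.0 kcal/mol too high. The path has a reaction energy in electronic energy between the minima at the two ends of the path at ωB97M-V/def2-TZVP//B3LYP-D3(BJ)/def2-SVP in the gas phase that comes to -26.8 kcal/mol. It also has a reaction energy in electronic energy between the minima at the two ends of the path at B3LYP-D3(BJ)/def2-SVP in the gas phase that comes to -26.3 kcal/mol.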